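`C/[CH:4]=[N+:5](/C)[O-:9].C[C:8](C)=[CH:7]C(=O)C(F)(F)F`

The ring in which the bonds change has five atoms: C4, N5 and O9 from one molecule, C7 and C8 from the other. The reaction as drawn is `C/[CH:4]=[N+:5](/C)[O-:9].C[C:8](C)=[CH:7]C(=O)C(F)(F)F>>C[C@H:4]1[N:5](C)[O:9][C:8](C)(C)[C@@H:7]1C(=O)C(F)(F)F`. The step drawn here, read from left to right, is a 1,3-dipolar cycloaddition of a nitrone to an alkene.

In the molecule on the left, C4 carries a methyl group and a double bond to N5. N5 bears a second methyl group and a formal positive charge, and O9, bonded to N5, bears a formal negative charge. In the other molecule, C7 and C8 are joined by a double bond; C8 carries two methyl groups and C7 carries the trifluoroacetyl group. Two bonds form: C4-C7 and O9-C8. C4-N5 drops to a single bond, and C7-C8 drops to a single bond. In the drawn product the five atoms close a ring that runs from C4 through N5, O9, C8 and C7 back to C4, and each of the substituents stays on its atom. The path in the calculation runs through an endo, s-cis transition state, with trifluoroacetyl as the reference group for endo.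

The structures alone leave open the height of the path, the place of its transition state and the sequence of the bond changes. The level is B3LYP-D3(BJ)/def2-SVP in the gas phase, the energies are given in electronic energy and a barrier is counted from the complex of the two partners, unless something else is named. Throughout, by bond order is meant the Wiberg bond order in the IAO basis. The path runs in one stage.

Attention goes to the pairs C4, C7 and O9, C8. Once 51% of the stretch of the path in which the bonds change lies behind, the electronic energy at B3LYP-D3(BJ)/def2-SVP in the gas phase has come to 14.4 kcal/mol above the complex of the two partners; C4-C7 measures 2.34 Å (bond order 0.26), O9-C8 measures 1.86 Å (0.48). Where does the transition state lie? The transition state is reached at 54% of the stretch of the path in which the bonds change. How high does it stand? The calculation finds a barrier of 14.6 kcal/mol above the complex of the two partners, in electronic energy at B3LYP-D3(BJ)/def2-SVP in the gas phase, and beside it stands a barrier of 15.1 kcal/mol above the complex of the two partners, in electronic energy at ωB97M-V/def2-TZVP//B3LYP-D3(BJ)/def2-SVP in the gas phase.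

Do the two new bonds change together or one after the other? Along the path O9-C8 changes before C4-C7. Which of them has come further at the transition state? At the transition state, C4-C7 is less advanced than O9-C8. And how far have the two come on average? At the transition state the two forming bonds stand, on average, at 44% of their change in bond order; under 40% counts as early and over 60% as late, so it is central; the per cent of the stretch measures something else, the place on the way.

At the next point of interest, the atoms to look at are once more C4, C7, O9 and C8. Once 76% of the stretch of the path in which the bonds change lies behind, the electronic energy at B3LYP-D3(BJ)/def2-SVP in the gas phase has come to 8.8 kcal/mol above the complex of the two partners; C4-C7 measures 2.03 Å (bond order 0.58), O9-C8 measures 1.58 Å (0.78). From the point at 76% of that stretch the energy has 19.6 kcal/mol yet to fall to the minimum at the product end of the path. The step has a reaction energy that comes to -10.8 kcal/mol between the minima at the two ends of the path, in electronic energy at B3LYP-D3(BJ)/def2-SVP in the gas phase.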